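`CC[N+:6](=[CH2:5])[O-:8].NC(=O)[CH:2]=[CH2:1]>>CC[N:6]1[CH2:5][C@@H:2](C(N)=O)[CH2:1][O:8]1`

`C1CC1[N+:6](=[CH2:5])[O-:8].NC(=O)[CH:2]=[CH2:1]>>NC(=O)[C@H:2]1[CH2:5][N:6](C2CC2)[O:8][CH2:1]1`

The two reactions shown share their class: either one, taken from left to right as drawn, is a 1,3-dipolar cycloaddition of a nitrone to an alkene.

Both the ethyl member and the cyclopropyl member start from the same alkene, `[CH2:1]=[CH:2]C(N)=O`, which has its carbamoyl group on C2 and ends in the methylene carbon C1. Beside it on the left-hand side stands a nitrone: `[CH2:5]=[N+:6]([O-:8])CC` in the ethyl member, `[CH2:5]=[N+:6]([O-:8])C1CC1` in the cyclopropyl member. In each nitrone, N6 is double-bonded to the methylene carbon C5 and single-bonded to O8; N6 carries a formal plus charge and O8 a formal minus charge. The right-hand side is one molecule: `CC[N:6]1[CH2:5][C@@H:2](C(N)=O)[CH2:1][O:8]1` for the ethyl member, `NC(=O)[C@@H:2]1[CH2:1][O:8][N:6](C2CC2)[CH2:5]1` for the cyclopropyl member. Reading across the arrow, C5-C2 is a new bond and O8-C1 is a new bond, so two bonds form and a ring of five atoms closes: N6, C5, C2, C1 and O8. C5-N6 drops to a single bond, C2-C1 drops to a single bond, and the formal charges on N6 and O8 are gone. The one group that is changed is the group on N6: an ethyl group in the ethyl member, a cyclopropyl group in the cyclopropyl member. On both sides it is bonded directly to N6, an atom whose bonds change, and on the right-hand side it stands outside the new ring.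

The reaction energies compared are electronic ones, from the single level B3LYP-D3(BJ)/def2-SVP; the four numbers rest on the structures optimised in the gas phase; two reaction energies within 1.0 kcal/mol of each other are too close to call; otherwise the more negative one is named as the lower; a reaction energy is, for both members, the difference between the separate, relaxed molecules of the two sides, left-hand side subtracted from right-hand side.

For the reaction energy in the gas phase the calculation returns -31.5 kcal/mol for the ethyl member and -32.3 kcal/mol for the cyclopropyl member; neither is named as the lower, since 0.8 kcal/mol is too close to call.

Taken in a conductor-like polarizable continuum model of toluene, the reaction energy is -28.4 kcal/mol in the ethyl member's case and -29.6 kcal/mol in the cyclopropyl member's, so that the cyclopropyl member lies 1.2 kcal/mol lower.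

The cyclopropyl member's reaction energy less the ethyl member's equals the energy of an exchange on paper, in which the cyclopropyl member's reaction runs forwards and the ethyl member's backwards.

Between the gas phase and the conductor-like model of toluene the shifts in reaction energy are +3.1 kcal/mol for the ethyl member, +2.7 kcal/mol for the cyclopropyl member; that takes the difference from -0.8 kcal/mol to -1.2 kcal/mol: a change of 0.4 kcal/mol.

In this class, where 286 pairs of 353 reactions are counted, a pair's difference changes by a median of 0.4 kcal/mol, against 2.1 kcal/mol for a reaction energy alone, both as sizes; in eight pairs out of ten the change is 0.7 kcal/mol or less; a lower member can be named in the gas phase in 195 pairs: in the conductor-like model of toluene the same member is lower in 176, the other in none, and the call is too close in 19; this pair is one of the pairs counted for the class.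

Given a further pair from this class, the difference in the gas phase serves as the estimate in the conductor-like model of toluene, to within 0.7 kcal/mol eight times out of ten; of the 195 ranked pairs the ranking survives in 176; single reaction energies are shifted at least twice as much, 2.1 kcal/mol against 0.4 kcal/mol in the median; whether the continuum model is right in itself, these counts do not say.

This pair: a change of 0.4 kcal/mol in the difference, within the 0.7 kcal/mol that covers eight pairs in ten; the call is too close in the gas phase; in the conductor-like model of toluene the lower reaction energy belongs to the cyclopropyl member.

How often such an estimate holds was counted on some computed cases of the class; for further cases it may hold less often.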